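`CC(=O)/[CH:1]=[N+:2](/C)[O-:9].O=[N+]([O-])[CH:6]=[CH2:3]`

The five atoms C1, N2, O9, C6 and C3 make up the ring of reacting atoms at the saddle point of the step `CC(=O)/[CH:1]=[N+:2](/C)[O-:9].O=[N+]([O-])[CH:6]=[CH2:3]>>CC(=O)[C@H:1]1[N:2](C)[O:9][C@H:6]([N+](=O)[O-])[CH2:3]1`. The step drawn here, read from left to right, is a 1,3-dipolar cycloaddition of a nitrone to an alkene. One reactant, `CC(=O)/[CH:1]=[N+:2](/C)[O-:9]`, has a chain of three atoms at its reacting end: C1 holds a hydrogen and an acetyl group and is double-bonded to N2, N2 bears a methyl group and a formal positive charge, and O9, singly bonded to N2, bears a formal negative charge. The other reactant, `O=[N+]([O-])[CH:6]=[CH2:3]`, is nitroethene: its double bond joins C6, which holds a hydrogen and the nitro group, to C3, a methylene end. Two bonds form: C1-C3 joins the acetyl-bearing carbon to the methylene end, and O9-C6 joins the negatively charged oxygen to the nitro-bearing carbon. C1-N2 drops to a single bond, and C3-C6 drops to a single bond. The product `CC(=O)[C@H:1]1[N:2](C)[O:9][C@H:6]([N+](=O)[O-])[CH2:3]1` is a saturated five-membered ring with nitrogen and oxygen as neighbours, in which N2 has lost its formal charge and O9 is bonded to both N2 and C6. C1 and C6 are its two stereocentres. The transition state of this step is endo, with the nitro group as reference, and s-trans at the carbonyl group on C1. Measured from the separated molecules, the two barriers share one level, B3LYP-D3(BJ)/def2-SVP, which also gave geometries and harmonic frequencies; each gas counts as ideal, 1 atm, 298.15 K; in this class two molecules meet at the saddle point. Zero-point energy, thermal enthalpy and entropy all change on the way up; the first two changes, and minus the temperature times the third, make the electronic barrier a free energy of activation. A correction of +13.6 kcal/mol leads from this step's barrier of 3.5 kcal/mol in electronic energy to 17.1 kcal/mol in free energy. Taken alone the entropy term amounts to +12.9 kcal/mol; joining two freely moving molecules into one unit at the saddle point trades translation and rotation for vibration. 318 steps counted for the class: a median correction of +14.6 kcal/mol, four in five between +13.6 kcal/mol and +15.5 kcal/mol; this step's correction lies at the lower end of that range. For a further step of the class: its electronic barrier plus 14.6 kcal/mol, margin 1.0 kcal/mol: enough in at least four of five counted steps. Here: 3.5 kcal/mol plus 14.6 kcal/mol makes 18.1 kcal/mol, against 17.1 kcal/mol computed: 1.0 kcal/mol apart, inside the margin.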